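The forecaster had the structures in front of it and the bonds that change. It had no number from the calculation, neither an energy nor a distance. So what can be read from the drawing alone? The step as drawn is `C[Se@:1](=[O:9])[C:5](C)(C(CC#N)CC#N)[CH3:6]>>C[Se:1][OH:9].C[C:5](C(CC#N)CC#N)=[CH2:6]`. The step drawn here, read from left to right, is a selenoxide syn elimination.

The labels say this much. Se1 carries a methyl group, the doubly bonded O9 and C5. C5 bears no hydrogen: its four neighbours are Se1, C6, another methyl carbon and a branched carbon whose two arms each end in a cyano group. C6 is a methyl carbon, and H6 is one of its three hydrogens. On the product side the former H6 is bonded to O9, O9 remains on Se1, and C5 and C6 belong to the new alkene. In the same step H6-O9 forms, H6-C6 breaks and C5-Se1 breaks, while C6-C5 rises to a double bond and Se1-O9 drops to a single bond. The reacting atoms Se1, O9, H6, C6 and C5 form a ring of five atoms at the transition state.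

What could be expected from that? The forecaster reasoned that O9 would act as a strong internal base within reach of H6. It thought the methyl carbon C6 would give no help with the proton. The forecaster judged that the carbon-selenium bond would be weak, and that the step would run downhill. It argued that the barrier would be paid for by organising the ring and beginning the stretch of H6-C6. The forecaster concluded that a downhill step with a weak carbon-selenium bond should reach an early transition state. At that point the breaking carbon-hydrogen bond should be stretched moderately, and the new oxygen-hydrogen bond should be long.

Each of these claims needs its number. How high is the step? Unless the sentence names something else, read every energy as free energy (harmonic, 1 atm) at ωB97M-V/def2-TZVP on geometries from B3LYP-D3(BJ)/def2-SVP in the gas phase and every barrier as measured from the minimum at the reactant end of the path. A sceptic asks next how much the height depends on the method. With the saddle point and the minima on both sides kept as optimised at B3LYP-D3(BJ)/def2-SVP, the barrier in free energy (harmonic, 1 atm) above the minimum at the reactant end of the path in the gas phase comes to 9.4 kcal/mol at B3LYP-D3(BJ)/def2-SVP, 12.2 kcal/mol at B3LYP/6-31G(d), 12.2 kcal/mol at B3LYP-D3(BJ)/def2-TZVP, 16.3 kcal/mol at M06-2X/6-31G(d) and 17.6 kcal/mol at ωB97M-V/def2-TZVP. The blind forecast of 19.0 kcal/mol for the barrier in free energy (harmonic, 1 atm) above the minimum at the reactant end of the path at ωB97M-V/def2-TZVP//B3LYP-D3(BJ)/def2-SVP in the gas phase proved 1.4 kcal/mol too high, which counts as a hit. And what of the two ends of the path? The step as a whole carries a -10.7 kcal/mol reaction energy at ωB97M-V/def2-TZVP//B3LYP-D3(BJ)/def2-SVP in the gas phase, in free energy (harmonic, 1 atm), between the minima at the two ends of the path.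

The height says nothing yet about the shape of the saddle point. H6 has to pass from C6 to O9. The bonds to hydrogen come next. What does it leave behind? The path begins with H6-C6 measuring 1.10 Å at the reactant end of the path, and the saddle point has H6-C6 measuring 1.30 Å at the transition state. The forecast of 1.32 Å for H6-C6 proved 0.02 Å too long, which counts as a hit. And where is it headed? The path ends with H6-O9 measuring 0.97 Å at the product end of the path, and the saddle point has H6-O9 measuring 1.31 Å at the transition state. The forecast of 1.30 Å for H6-O9 proved 0.01 Å too short, which counts as a hit.

What of the bond to selenium? The calculation starts from C5-Se1 measuring 2.11 Å at the reactant end of the path and reaches C5-Se1 measuring 2.61 Å at the transition state. One angle across the ring remains to be read, an angle H6-C6-C5-Se1 of 0° at the transition state.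

Does charge move on the way to the saddle point? Bond orders are Wiberg bond orders in the IAO basis and charges are IAO charges, at B3LYP-D3(BJ)/def2-SVP. The calculation opens the account with 1.03 e on Se1 at the reactant end of the path, and the saddle point has 0.68 e on Se1 at the transition state. For the oxygen the pair is -0.87 e on O9 at the reactant end of the path and -0.72 e on O9 at the transition state. The carbon that lets go of selenium shows -0.09 e on C5 at the reactant end of the path and 0.04 e on C5 at the transition state. The travelling hydrogen goes from 0.16 e on H6 at the reactant end of the path to 0.23 e on H6 at the transition state.

How far has each bond come, and is there anything between the two ends to stop at? The path has a single stage. The alkene carbons and the selenium-oxygen pair stand at C6-C5 with a bond order of 1.31 at the transition state and Se1-O9 with a bond order of 1.08. Among the bonds that form or break, the saddle point has H6-O9 with a bond order of 0.38, H6-C6 with a bond order of 0.52 and C5-Se1 with a bond order of 0.39. Along the path H6-C6 and H6-O9 change together, and H6-C6 and H6-O9 are about equally far along at the transition state. Counted against the change each bond has to make, H6-O9 has made 44% of its change in bond order at the transition state, and H6-C6 has made 46% of its change in bond order. C5-Se1 has made 48% of its change in bond order. The three forming and breaking bonds have made 46% of their change in bond order on average, with a synchronicity of 0.98 at the transition state. Where, then, does the saddle point stand on the path? The blind forecast that the transition state would be early does not hold: the saddle point is central.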